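`C[C:6](Cl)=[C:2]=O.C1C[CH:1]=[CH:5]O1`

On seeing the two structures, the forecaster thought of a ketene adding across the double bond of a cyclic enol ether to close a four-membered ring. It reasoned that such an addition would run without an intermediate yet with its two new bonds unequally developed. The central ketene carbon C2 was expected to be the electrophilic site and to make its bond ahead of the terminal carbon C6. The forecaster pictured a twisted, crossed approach of the two molecules, in which the alkene would attack C2.

The substituents came next in this reasoning. The forecaster argued that the ring oxygen on C5 would make C1 the nucleophilic end of the alkene, and that C5 would be the carbon that best carries positive charge. The forecaster reasoned that joining C2 to C5 should put the developing charge at the end where the oxygen could not help the leading bond. The methyl group and the chlorine on C6 were thought to add bulk and electron withdrawal at the lagging carbon. The barrier was therefore expected to lie above that of an ordinary addition of this kind, while the forecaster judged that it should stay moderate. For the geometry, the forecaster expected C2-C5 to be the shorter contact at the saddle point, and it thought that C6-C1 would remain the longer one. The forecaster concluded that one bond largely made, one bond only beginning and a partly bent ketene should place the transition state centrally along the path.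

The drawn structures fix the bookkeeping. In the calculation, partner A is `C[C:6](Cl)=[C:2]=O`, which bears C2 and C6, and partner B is `[CH:1]1=[CH:5]OCC1`, which bears C1 and C5. The whole change is `C[C:6](Cl)=[C:2]=O.C1C[CH:1]=[CH:5]O1>>C[C@@:6]1(Cl)[C:2](=O)[C@H:5]2OCC[C@@H:1]12`. The bond C6-C1 forms and the bond C2-C5 forms, which closes a four-membered ring fused to the five-membered oxygen ring. The bond C6-C2 drops to a single bond, and C5-C1 drops to a single bond as well. The carbonyl group stays on C2, and C6 keeps its methyl group and its chlorine in the product `C[C@@]1(Cl)C(=O)[C@H]2OCC[C@H]21`.

The geometry of the saddle point is the first question. The optimised structure has C2-C5 at 1.75 Å at the transition state. On this contact, the forecast of 1.95 Å for C2-C5 was 0.20 Å too long. The other contact appears as C6-C1 at 2.73 Å. The forecast of 2.35 Å for C6-C1 was 0.38 Å too short. For reference, the finished ring shows C6-C1 at 1.57 Å at the product end of the path and C2-C5 at 1.54 Å.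

How far has each bond come in electronic terms? For this question the bond orders are of Wiberg's kind, in the IAO basis and the charges are IAO charges, at B3LYP-D3(BJ)/def2-SVP. The analysis finds C2-C5 with a bond order of 0.59 at the transition state and C6-C1 with a bond order of 0.22. The two bonds that give up their double-bond character are found as C6-C2 with a bond order of 1.35 and C5-C1 with a bond order of 1.23. Expressed as progress, C2-C5 stands at 64% of its change in bond order, whereas C6-C1 stands at 23% of its change in bond order. The flow of charge between the molecules is also available: partner A has taken up 0.24 e of charge at the transition state. As a mean over both new bonds, the two forming bonds have made 43% of their change in bond order on average at the transition state. As to where on the path the saddle point lies, the blind forecast that the transition state would be central holds: the transition state is central.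

The height of the saddle point remains. A convention applies to the energies: unless something else is named, an energy here is an electronic energy at ωB97M-V/def2-TZVP on geometries from B3LYP-D3(BJ)/def2-SVP in the gas phase, and a barrier is counted from the separated molecules. The product side is reached with a reaction energy of -30.6 kcal/mol in electronic energy between the separate, relaxed molecules of the two sides at ωB97M-V/def2-TZVP//B3LYP-D3(BJ)/def2-SVP in the gas phase. A split of the barrier into parts is available at the level of the geometry, where the 33.3 kcal/mol of electronic energy to distort partner A, the 14.1 kcal/mol of electronic energy to distort partner B and the electronic interaction energy of -27.3 kcal/mol between them add up to the barrier of 20.1 kcal/mol in electronic energy above the separated molecules at B3LYP-D3(BJ)/def2-SVP in the gas phase. A polar continuum has its own effect, for going from the gas phase to the SMD (solvation model based on density) continuum model of acetonitrile at B3LYP-D3(BJ)/def2-SVP, in electronic energy, lowers the barrier, counted from the separated molecules, by 5.3 kcal/mol. The reference treatment yields a barrier in electronic energy above the separated molecules at ωB97M-V/def2-TZVP//B3LYP-D3(BJ)/def2-SVP in the gas phase that comes to 26.4 kcal/mol. The blind forecast of 22.0 kcal/mol for the barrier in electronic energy above the separated molecules at ωB97M-V/def2-TZVP//B3LYP-D3(BJ)/def2-SVP in the gas phase was 4.4 kcal/mol too low.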